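In `C[C:5]1=[C:7](F)[C@H:8]2CC[C@@H:1]1[C:6]2=[O:4]>>C[C:5]1=[CH:1]CC[CH:8]=[C:7]1F.[C-:6]#[O+:4]`, C8-C6 and C1-C6 are the bonds to be broken, and what is to be made lies in bonds already present: C8-C7 rises to a double bond, C5-C1 rises to a double bond, and C7-C5 drops to a single bond. The step drawn here, read from left to right, is a cheletropic loss of carbon monoxide from a cyclic ketone to a diene. The reactant `C[C:5]1=[C:7](F)[C@H:8]2CC[C@@H:1]1[C:6]2=[O:4]` is a bridged bicyclic ketone whose two bridgeheads are C1 and C8. Three bridges link them: the carbonyl carbon C6 by itself, the alkene carbons C5 and C7, and a chain of two methylene groups. C1, C5, C7, C8 and the two methylene carbons make up a six-membered ring. C6 is bonded to both C1 and C8, which closes two five-membered rings. C1 bears one hydrogen and is bonded to C5, C6 and a methylene carbon. C8 bears one hydrogen and is bonded to C7, C6 and the other methylene carbon. These two atoms are the stereocentres drawn in the reactant. C5 bears a methyl group and C7 a fluorine atom, and with C1 on C5 and C8 on C7 the alkene has four substituents. C6 bears nothing beyond O4 and its two ring bonds. The new ring system is the six-membered ring stripped of its bridge: a diene in which C1 and C8 are alkene carbons with one hydrogen each and are stereocentres no longer, and in which the two double bonds are linked through C7-C5. C6 and O4 leave as carbon monoxide, where C6-O4, the double bond of the ketone, is drawn as a triple bond, with a formal negative charge on C6 and a formal positive charge on O4. Both barriers are electronic energies in the gas phase, counted from the reactant at its lowest located minimum, on geometries from B3LYP-D3(BJ)/def2-SVP. From B3LYP/def2-SVP to B3LYP-D3(BJ)/def2-SVP this step's barrier goes from 34.6 kcal/mol to 34.0 kcal/mol: by -0.6 kcal/mol. Over 378 steps of the class, computed alike, that change has a median of -1.1 kcal/mol; its middle eight tenths run from -1.8 kcal/mol to -0.6 kcal/mol: this step lies at the upper edge of that span. In eight of ten or more of these steps the class's median, added to the barrier at B3LYP/def2-SVP, gave the barrier at B3LYP-D3(BJ)/def2-SVP to within 0.7 kcal/mol: on a next step of the class computed alike allow for that much. For this step the sum is 33.5 kcal/mol and the barrier at B3LYP-D3(BJ)/def2-SVP 34.0 kcal/mol: 0.5 kcal/mol apart, within the allowance.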